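On seeing `[H]/N=[C:1](\[N:9]=[CH:5]/O)[C:7](C)(C)[CH3:8]` the forecaster thought of a fragmentation through a cyclic transition state. The drawn structures allow that reading: H8, C8, C7, C1, N9 and C5 form a ring of six atoms. Between the reactant and the products `[CH2:8]=[C:7](C)C` and `N=[C:1]=[N:9][CH2:5]O`, C5-H8 forms, C8-H8 breaks and C7-C1 breaks. C7-C8 rises to a double bond, and so does C1-N9, while C5-N9 drops to a single bond. The labelled reaction is `[H]/N=[C:1](\[N:9]=[CH:5]/O)[C:7](C)(C)[CH3:8]>>C[C:7](C)=[CH2:8].N=[C:1]=[N:9][CH2:5]O`.

The forecaster reasoned that the two methyl groups on C7 would ease the cleavage of the bond from C7 to C1. It thought that the hydroxyl group and the neighbouring nitrogen would make C5 a polarised acceptor for the hydrogen. Against this, the forecaster argued that the reactant would give up a conjugated system, and that the products should not be strongly stabilised. The forecaster concluded that a fragmentation costing energy should have a late transition state. The breaking carbon-carbon bond was therefore expected to be stretched beyond a normal single bond, and the new bond from C5 to H8 was expected to be short. For the barrier, the forecaster assumed a large demand for a step that breaks a carbon-carbon bond and moves a hydrogen between carbons, and it thought that the methyl groups and the acceptor would give some relief.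

Geometry comes before energy. At the saddle point the calculation gives 1.31 Å for C5-H8 and 1.38 Å for C8-H8 and 2.22 Å for C7-C1 at the transition state. On the two bonds to the migrating hydrogen: C5-H8 at the transition state, 1.31 Å, is shorter than C8-H8, 1.38 Å.

How far has each bond changed? A convention is needed for that question: by bond order is meant the Wiberg bond order in the IAO basis, by charge the IAO charge, at B3LYP-D3(BJ)/def2-SVP on the data set's geometries. For the hydrogen transfer the calculation gives C5-H8 with a bond order of 0.48 at the transition state and C8-H8 with a bond order of 0.44. On these two bonds: C8-H8 and C5-H8 are about equally far along at the transition state. For the carbon-carbon bond, C7-C1 stands at 63% of its change in bond order at the transition state. Across the set, on average the three forming and breaking bonds stand at 57% of their change in bond order, and the calculation gives a synchronicity of 0.94 at the transition state. The three bonds whose order shifts within the ring appear as C7-C8 with a bond order of 1.39 at the transition state, C1-N9 with a bond order of 1.62 and C5-N9 with a bond order of 1.26. The charges around the hydrogen are 0.14 e on H8, -0.31 e on C8 and 0.13 e on C5.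

For the energies, barriers are counted from the reactant as the data set optimised it on its own; unless something else is named they are given in electronic energy, in the gas phase, at B3LYP-D3/TZVP. The energies are the RGD1 data set's own, at B3LYP-D3/TZVP; the set assigned the saddle point to this reaction with a trained classifier and reports no path followed from it at a DFT level; bond orders and charges are ours, at B3LYP-D3(BJ)/def2-SVP on the data set's geometries. The calculation gives a 60.2 kcal/mol barrier in electronic energy at B3LYP-D3/TZVP in the gas phase (above the reactant as the data set optimised it on its own). For the two sides it gives a reaction energy of 24.6 kcal/mol in electronic energy at B3LYP-D3/TZVP in the gas phase (between the molecules of the two sides, each as the data set optimised it on its own). The way back has a reverse barrier of 35.5 kcal/mol in electronic energy at B3LYP-D3/TZVP in the gas phase (above the separate products, each as the data set optimised it on its own).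

The verdicts can now be taken item by item. On the new bond to hydrogen: the blind forecast of 1.40 Å for C5-H8 at the transition state came out 0.09 Å too long, which counts as a hit. On the breaking carbon-carbon bond: the forecast of 2.15 Å for C7-C1 came out 0.07 Å too short, which counts as a hit. On the position of the saddle point: the blind forecast that the transition state would be late does not hold: this is a central transition state. On the height: the blind forecast of 48.0 kcal/mol for the barrier in electronic energy at B3LYP-D3/TZVP in the gas phase (above the reactant as the data set optimised it on its own) came out 12.2 kcal/mol too low.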